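`CC/[CH:4]=[N+:8](/C)[CH2-:3].C[C:2](CO)=[CH2:5]`

Five atoms make the ring I have to follow: C3, N8 and C4 on one partner, C2 and C5 on the other. The step as drawn is `CC/[CH:4]=[N+:8](/C)[CH2-:3].C[C:2](CO)=[CH2:5]>>CC[C@H:4]1[N:8](C)[CH2:3][C@:2](C)(CO)[CH2:5]1`. As drawn, from left to right, this step is a 1,3-dipolar cycloaddition of an azomethine ylide to an alkene.

I read the left side. The dipole is `CC/[CH:4]=[N+:8](/C)[CH2-:3]`. C4 carries an ethyl group and a hydrogen, and it is double-bonded to N8. N8 carries a methyl group and the formal positive charge. C3 is a methylene end on N8, with the formal negative charge. The alkene is `C[C:2](CO)=[CH2:5]`. C2 carries a methyl group and a hydroxymethyl group. C5 is the methylene end of its double bond.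

Now the right side. C4 joins C5, and C4-C5 is a new bond. C3 joins C2, and C3-C2 is a new bond. So two bonds form and a ring closes, with N8 in it, still bearing its methyl group. C4-N8 drops to a single bond. C5-C2 drops to a single bond. Both formal charges are gone in the drawn product.

That settles the bookkeeping. I follow the two new bonds from here. The transition state is exo, with the methyl group on C2 as the reference.

Energies come next. The setting, unless another is named: electronic energy, B3LYP-D3(BJ)/def2-SVP, the gas phase, with a barrier measured from the complex of the two partners. For the bonds, bond orders are Wiberg bond orders in the IAO basis.

I start with C4 and C5, then C3 and C2. 24% of the way along the stretch of the path in which the bonds change, the electronic energy at B3LYP-D3(BJ)/def2-SVP in the gas phase lies 3.1 kcal/mol above the complex of the two partners; C4-C5 measures 2.59 Å (bond order 0.16), C3-C2 measures 2.65 Å (0.15).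

Where does the transition state lie? The transition state comes at 36% of the stretch of the path in which the bonds change.

How high is it? The calculation gives a barrier that comes to 3.6 kcal/mol above the complex of the two partners, in electronic energy at B3LYP-D3(BJ)/def2-SVP in the gas phase. Beside it I set a barrier that comes to 5.4 kcal/mol above the complex of the two partners, in electronic energy at ωB97M-V/def2-TZVP//B3LYP-D3(BJ)/def2-SVP in the gas phase.

How far have the two forming bonds changed at that point? The two forming bonds have made 23% of their change in bond order at the transition state, on average: by that measure (under 40% early, over 60% late) it is early; where it lies on the way, in per cent of the stretch, is another measure.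

Which of the two has come further there? At the transition state, C4-C5 and C3-C2 are about equally far along.

Do C4-C5 and C3-C2 change together along the path, or one after the other? Along the path C4-C5 and C3-C2 change together. Along the path the bonds change in one stage.

Where along the stretch does each bond reach the midpoint of its change? C4-C5 is half changed at 55% of the stretch of the path in which the bonds change, and C3-C2 is half changed at 57% of that stretch.

I return to C4 and C5, then C3 and C2. 97% of the way along the stretch of the path in which the bonds change, the electronic energy at B3LYP-D3(BJ)/def2-SVP in the gas phase lies 41.8 kcal/mol below the complex of the two partners; C4-C5 measures 1.70 Å (bond order 0.93), C3-C2 measures 1.74 Å (0.89).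

At 97% of that stretch the path is not yet at its end: the energy there lies 15.9 kcal/mol above the minimum at the product end of the path. The step has a -57.7 kcal/mol reaction energy between the minima at the two ends of the path, in electronic energy at B3LYP-D3(BJ)/def2-SVP in the gas phase.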